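`F/[CH:5]=[CH:7]/[CH:8]=[CH2:4].O=C[CH:6]=[CH2:9]`

Let us draw the ring of six reacting atoms on the board: C4, C8, C7 and C5 from the diene `[CH2:4]=[CH:8]/[CH:7]=[CH:5]/F`, C6 and C9 from its partner `[CH2:9]=[CH:6]C=O`. The fluorine stands on C5, the aldehyde group on C6. Reading the drawn structures, C4-C6 forms and C5-C9 forms, which closes the cyclohexene `O=C[C@H:6]1[CH2:4][CH:8]=[CH:7][C@H:5](F)[CH2:9]1`. Inside the diene, C4-C8 drops to a single bond, C7-C5 drops to a single bond, and C8-C7 rises to a double bond; in the partner, C6-C9 drops to a single bond. The diene is s-cis at the saddle point, and the approach is exo.

How high is the barrier of this step? And how many answers does one saddle point allow us to write down? We need a convention for that: barriers are counted from the separated molecules; unless something else is named they are given in electronic energy, in the gas phase, at ωB97M-V/def2-TZVP//B3LYP-D3(BJ)/def2-SVP.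

In that convention the calculation gives a 17.7 kcal/mol barrier in electronic energy above the separated molecules at ωB97M-V/def2-TZVP//B3LYP-D3(BJ)/def2-SVP in the gas phase. That is the bare number, and we walk on from it through the kinds of energy. Zero-point energy is the vibrational energy that a molecule keeps even in its lowest vibrational state. With it included we have a 19.8 kcal/mol barrier in electronic energy with zero-point energy above the separated molecules at ωB97M-V/def2-TZVP//B3LYP-D3(BJ)/def2-SVP in the gas phase. The thermal terms come next, and we write an 18.7 kcal/mol barrier in enthalpy above the separated molecules at ωB97M-V/def2-TZVP//B3LYP-D3(BJ)/def2-SVP in the gas phase. What does the free energy look like? Here the computed value is a 32.6 kcal/mol barrier in free energy (harmonic, 1 atm) above the separated molecules at ωB97M-V/def2-TZVP//B3LYP-D3(BJ)/def2-SVP in the gas phase. Treating the low modes differently, we find a 32.9 kcal/mol barrier in free energy (low modes after Grimme, 1 atm) above the separated molecules at ωB97M-V/def2-TZVP//B3LYP-D3(BJ)/def2-SVP in the gas phase. Changing the standard state as well leaves us with a 31.0 kcal/mol barrier in free energy (low modes after Grimme, 1 M) above the separated molecules at ωB97M-V/def2-TZVP//B3LYP-D3(BJ)/def2-SVP in the gas phase.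

Now we keep the geometries and change the level. Side by side, with the saddle point and the minima on both sides kept as optimised at B3LYP-D3(BJ)/def2-SVP, the barrier in electronic energy above the separated molecules in the gas phase comes to 10.6 kcal/mol at B3LYP-D3(BJ)/def2-SVP, 17.1 kcal/mol at ωB97X-D/6-311+G(d,p), 18.4 kcal/mol at ωB97X-D/def2-TZVP and 17.7 kcal/mol at ωB97M-V/def2-TZVP. Against the geometry's own level, going from B3LYP-D3(BJ)/def2-SVP to ωB97X-D/6-311+G(d,p)//B3LYP-D3(BJ)/def2-SVP, in electronic energy in the gas phase, raises the barrier, counted from the separated molecules, by 6.4 kcal/mol. Likewise, going from B3LYP-D3(BJ)/def2-SVP to ωB97X-D/def2-TZVP//B3LYP-D3(BJ)/def2-SVP, in electronic energy in the gas phase, raises the barrier, counted from the separated molecules, by 7.8 kcal/mol.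

What do the continuum models do to the same saddle point? For the one solvent, going from the gas phase to a conductor-like polarizable continuum model of toluene at B3LYP-D3(BJ)/def2-SVP, in electronic energy, moves the barrier, counted from the separated molecules, by 0.7 kcal/mol, which counts as about the same, and going from the gas phase to the SMD (solvation model based on density) continuum model of toluene at B3LYP-D3(BJ)/def2-SVP, in electronic energy, moves the barrier, counted from the separated molecules, by 0.2 kcal/mol, which counts as about the same. For the other solvent, going from the gas phase to a conductor-like polarizable continuum model of acetonitrile at B3LYP-D3(BJ)/def2-SVP, in electronic energy, raises the barrier, counted from the separated molecules, by 1.2 kcal/mol. Finally, going from the gas phase to the SMD (solvation model based on density) continuum model of acetonitrile at B3LYP-D3(BJ)/def2-SVP, in electronic energy, moves the barrier, counted from the separated molecules, by 0.5 kcal/mol, which counts as about the same.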